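Start with the ring of five atoms in which the bonds change: you find it closed on the right-hand side of the step as drawn, `[N-:3]=[N+:1]=[O:5].COC(=O)[C:4]#[C:6]C(C)(C)C>>COC(=O)[c:4]1[o:5][n:1][n:3][c:6]1C(C)(C)C`. The step drawn here, read from left to right, is a 1,3-dipolar cycloaddition of nitrous oxide to an alkyne. What do you have on the left? Two molecules. One is a chain of three atoms, N3, N1 and O5, with a formal positive charge on N1 in the middle and a formal negative charge on N3; O5 and N3 are its two ends. The other is an alkyne with C4 and C6 at its triple bond. What do those two carbons carry? C4 bears a methyl ester group and C6 bears a tert-butyl group. And on the right? One neutral molecule, a ring in which O5, N1, N3, C6 and C4 stand in that order. Which bonds are new? Two: O5-C4 forms, joining the oxygen end of the chain to the carbon with the ester group, and N3-C6 forms, joining the nitrogen end to the carbon with the tert-butyl group. Which bonds are gone? You can read off none that breaks outright, but two change as drawn: O5-N1 drops to a single bond, and C4-C6 drops to a double bond. The formal charges on N1 and N3 are absent from the right-hand side. The geometries, the harmonic frequencies and the energies all come from one level, B3LYP-D3(BJ)/def2-SVP in the gas phase; both reaction energies are differences between the separate, relaxed molecules of the two sides, product side less reactant side; throughout this class two molecules become one. The electronic reaction energy of this step, -44.5 kcal/mol, becomes -41.0 kcal/mol with zero-point energy: the correction amounts to +3.5 kcal/mol. Every vibration keeps some energy even at absolute zero, its zero-point energy; two molecules end as one, so free motion has turned into further vibrations, and the product side holds more zero-point energy. Over all 22,029 computed steps in which two molecules become one, whatever their class, none larger than 28 non-hydrogen atoms, around a median of +4.5 kcal/mol, four in five of the corrections lie from +3.4 kcal/mol to +5.6 kcal/mol; for a similar step of a class not counted here: add 4.5 kcal/mol to its electronic reaction energy; margin 1.1 kcal/mol. That margin comes from the classes counted, most of them cycloadditions, and holds less often outside them. Counting this class alone, 56 steps give a median correction of +3.5 kcal/mol, four in five between +3.2 kcal/mol and +3.9 kcal/mol; the step told here stands inside that range. The finer rule puts the reaction energy with zero-point energy of a further step of the class at its electronic reaction energy plus 3.5 kcal/mol, margin 0.4 kcal/mol, that range's farthest reach from its median; a margin here is on the correction alone, not on the reaction energy's own accuracy. This step by the coarser rule: -40.0 kcal/mol, against -41.0 kcal/mol from the calculation, a gap of 1.0 kcal/mol, inside that rule's margin of 1.1 kcal/mol. With the class's median, -44.5 kcal/mol plus 3.5 kcal/mol, the estimate for this step, -41.0 kcal/mol, meets the computed value to the tenth; the nearer estimate is the class's.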